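We put the molecule on the board: `Cc1c2[c:6]([n:5](-[c:4]3[c:2]([F:8])cc(F)c[cH:9]3)[n:3]1)[CH2:1]C(C)(C)CC2=O`.

Both geometries and energies were obtained with OrbMol v2, which is a neural network potential.

We begin at the ketone, at the far right of the drawing, and walk round its six-membered ring. From the carbonyl carbon we step to a methylene, then to a carbon carrying a pair of methyl groups, then to the methylene that holds H1, and that carbon is bonded to C6. The carbonyl carbon and C1 both attach to the edge this ring shares with a five-membered aromatic ring. We go round that ring too: C6, then N5, then N3, then a carbon with a methyl group, then the fusion carbon that joins the carbonyl. N5 carries a benzene ring through C4. That ring has fluorine F8 on C2, hydrogen H9 on C9, and another fluorine on the carbon opposite C4, out on the line of the bond.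

Nothing is made or broken here, and start and end share one drawing. All the action lies at the bond from N5 to C4, where the benzene ring swings against the fused pair.

The step is the passage of two joined aromatic rings through one plane.

We look at the neighbours of that bond. Around N5-C4, C2 bears a fluorine, C9 bears a hydrogen, C6 belongs to a fused ring and N3 is bare.

The drawing leaves us several questions on the board. Which atoms meet as the rings pass? How far do the rings turn at each stage? How tight do the encounters get, and do the bond and its angle give way? What does the whole turn cost?

We take the passage first. At the top of the barrier C6 faces C9 and N3 faces C2.

A second flat form, C6 beside C2, was left out.

Now we follow the turn itself. The twist of one ring against the other is about 50° in the starting form, 8° at the top of the barrier and about 65° in the final form. The dihedral angle C6-N5-C4-C2 measures 169° at the top of the barrier.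

We look at the two meeting places. Where C6 passes C9, H1···H9 closes to 1.85 Å at the top of the barrier. At the top of the barrier, where N3 meets C2, N3···F8 is down to 2.56 Å.

Then we check the hinge. The angle C6-N5-C4 runs from 129° in the starting form to 131° at the top of the barrier and to 127° in the final form. At the top of the barrier N5-C4 reads 1.42 Å; it is 1.41 Å in the starting form and 1.42 Å in the final form.

Counting starts at the first minimum, in gas-phase electronic energy.

On that scale we write down a climb of 9.9 kcal/mol to the saddle point.

The barrier belongs to one initial conformer.

Counted from the start, the final form is 1.7 kcal/mol higher. Beside it we note 8.2 kcal/mol for the reverse step.

The potential was trained to match ωB97M-V in def2-TZVPD.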